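The step as drawn is `COc1cccc([C-:8]([CH:7]=[CH2:5])[N+:4]#[C:3]C)c1>>COc1cccc([C:8]2=[CH:7][CH2:5][C:3](C)=[N:4]2)c1`. One bond has to be made, C3-C5, and the drawing breaks none. C3 carries the methyl group and is tied to N4 by a triple bond. C5 is the methylene end of the vinyl group on C8. C8 also carries the aryl ring with its methoxy group, and it bears the formal negative charge, while N4 bears the formal positive charge. The other changes are changes of order between atoms already joined. C7-C5 drops to a single bond. C8-C7 rises to a double bond. C3-N4, drawn triple on the left, is drawn double on the right. C8 is joined to N4 on both sides of the arrow, so C3-C5 closes a ring. The product has a five-membered ring and carries neither formal charge.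

As drawn, from left to right, this step is a 1,5-electrocyclisation of a C-vinyl nitrile ylide.

How high is the barrier to this closure? From where is it counted? How far does the number move with the method and with the surrounding medium?

Unless something else is named, an energy here is an electronic energy at ωB97M-V/def2-TZVP on geometries from B3LYP-D3(BJ)/def2-SVP in the gas phase, and a barrier is counted from the reactant at its lowest located minimum. The climb to the saddle point comes out as a barrier in electronic energy above the reactant at its lowest located minimum at ωB97M-V/def2-TZVP//B3LYP-D3(BJ)/def2-SVP in the gas phase that comes to 9.0 kcal/mol.

The path itself begins at a minimum of the reactant, and that minimum is a starting point of its own. Counted from there, the calculation arrives at a barrier in electronic energy above the minimum at the reactant end of the path at ωB97M-V/def2-TZVP//B3LYP-D3(BJ)/def2-SVP in the gas phase that comes to 9.1 kcal/mol.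

The next question concerns the method. One saddle point, with its geometry kept, receives a series of energies: on the geometries optimised at B3LYP-D3(BJ)/def2-SVP, the saddle point's and those of the minima on both sides, the barrier in electronic energy above the reactant at its lowest located minimum in the gas phase comes to 11.7 kcal/mol at B3LYP-D3(BJ)/def2-SVP, 10.4 kcal/mol at B3LYP-D3(BJ)/6-31G(d), 10.8 kcal/mol at ωB97X-D/def2-TZVP and 9.0 kcal/mol at ωB97M-V/def2-TZVP. Each of two other methods can then be set against the method of the geometries. Set against B3LYP-D3(BJ)/def2-SVP, B3LYP-D3(BJ)/6-31G(d)//B3LYP-D3(BJ)/def2-SVP lowers the barrier, counted from the reactant at its lowest located minimum, by 1.3 kcal/mol, both in electronic energy in the gas phase. Set against B3LYP-D3(BJ)/def2-SVP, ωB97X-D/def2-TZVP//B3LYP-D3(BJ)/def2-SVP moves the barrier, counted from the reactant at its lowest located minimum, by 0.9 kcal/mol, which counts as about the same, both in electronic energy in the gas phase.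

The last comparison concerns the medium, with two solvents, each in two continuum models. For the first solvent, going from the gas phase to a conductor-like polarizable continuum model of acetonitrile at B3LYP-D3(BJ)/def2-SVP, in electronic energy, moves the barrier, counted from the reactant at its lowest located minimum, by 0.4 kcal/mol, which counts as about the same. In its second model, going from the gas phase to the SMD (solvation model based on density) continuum model of acetonitrile at B3LYP-D3(BJ)/def2-SVP, in electronic energy, moves the barrier, counted from the reactant at its lowest located minimum, by 0.5 kcal/mol, which counts as about the same. For the other solvent, going from the gas phase to a conductor-like polarizable continuum model of toluene at B3LYP-D3(BJ)/def2-SVP, in electronic energy, moves the barrier, counted from the reactant at its lowest located minimum, by 0.2 kcal/mol, which counts as about the same. In its second model, going from the gas phase to the SMD (solvation model based on density) continuum model of toluene at B3LYP-D3(BJ)/def2-SVP, in electronic energy, moves the barrier, counted from the reactant at its lowest located minimum, by 0.1 kcal/mol, which counts as about the same.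

Where does the closure lead? The step has a reaction energy in electronic energy between the minima at the two ends of the path at ωB97M-V/def2-TZVP//B3LYP-D3(BJ)/def2-SVP in the gas phase that comes to -51.8 kcal/mol. The closure shows a reaction energy in electronic energy between the minima at the two ends of the path at B3LYP-D3(BJ)/def2-SVP in the gas phase that comes to -42.7 kcal/mol.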